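Two molecules start both paths: the dipole `C[C:5]#[N+:4][S-:3]` and the imine `FC(F)(F)/[N:7]=[CH:8]/c1ccccc1`. What differs is which end of the dipole goes to which end of the imine. The dipole offers carbon C5 at one end and sulfur S3 at the other, with N4 between them, and C5 carries a methyl group. The imine offers C8, which bears a phenyl ring and a hydrogen, and N7, which bears a trifluoromethyl group. Each partner must use both of its ends, and the two ends of the dipole can meet the two ends of the imine in two ways. Both ways end in a five-membered ring. One way is drawn as `C[C:5]#[N+:4][S-:3].FC(F)(F)/[N:7]=[CH:8]/c1ccccc1>>C[C:5]1=[N:4][S:3][N:7](C(F)(F)F)[C@H:8]1c1ccccc1`. The carbon to dipole carbon path: this way round is one of two ways in which these two partners could add; calculation alone does not settle which way such partners take in an experiment. Here two bonds form, C5-C8 and S3-N7, and the ring `C[C:5]1=[N:4][S:3][N:7](C(F)(F)F)[C@H:8]1c1ccccc1` closes. In that ring S3 stands between N4 and N7, and C5 is joined directly to C8, the carbon with the phenyl ring. The other way is drawn as `C[C:5]#[N+:4][S-:3].FC(F)(F)/[N:7]=[CH:8]/c1ccccc1>>C[C:5]1=[N:4][S:3][C@@H:8](c2ccccc2)[N:7]1C(F)(F)F`. Here the two bonds that form are C5-N7 and S3-C8, and the ring `C[C:5]1=[N:4][S:3][C@@H:8](c2ccccc2)[N:7]1C(F)(F)F` closes. In this ring S3 stands between N4 and C8, and N7, with its trifluoromethyl group, is joined directly to C5. The two rings hold the same atoms in a different sequence. On both paths the bond between C8 and N7 drops to a single bond, and C5-N4 drops to a double bond. By bond order is meant the Wiberg bond order in the IAO basis, at B3LYP-D3(BJ)/def2-SVP. Three things are open. How long are the forming bonds at each transition state, and how far have they come? How high is each barrier over the same pair of separated partners? And what reaction energy does each ring come to? Take the path that joins C5 to C8. The forming bonds appear as C5-C8 at 2.05 Å and S3-N7 at 2.51 Å at the transition state of the carbon to dipole carbon path. C5-C8 stands at 43% of its change in bond order, and S3-N7 stands at 33% of its change in bond order. Now the path that joins C5 to N7. Its forming bonds appear as C5-N7 at 2.06 Å and S3-C8 at 2.61 Å at the transition state of the carbon to dipole sulfur path. C5-N7 stands at 31% of its change in bond order, and S3-C8 stands at 34% of its change in bond order. Where do these saddle points stand along their paths? The transition state is early in both paths. The height of each saddle point comes next. The setting, unless another is named: electronic energy, ωB97M-V/def2-TZVP//B3LYP-D3(BJ)/def2-SVP, the gas phase; a barrier is measured from the separated molecules. Both paths start from the same two molecules. Their barriers stand side by side: going from the carbon to dipole sulfur path to the carbon to dipole carbon path raises the barrier in electronic energy above the separated molecules at ωB97M-V/def2-TZVP//B3LYP-D3(BJ)/def2-SVP in the gas phase by 9.4 kcal/mol, from 3.6 kcal/mol to 13.0 kcal/mol. On these barriers, the carbon to dipole sulfur path is favoured over the carbon to dipole carbon path, of the paths computed. What of the two rings? The reaction energy in electronic energy between the separate, relaxed molecules of the two sides at ωB97M-V/def2-TZVP//B3LYP-D3(BJ)/def2-SVP in the gas phase on the carbon to dipole sulfur path, -41.2 kcal/mol, is lower than that on the carbon to dipole carbon path, -32.3 kcal/mol. A second pair of barriers stands beside the first: the barrier in electronic energy above the separated molecules at B3LYP-D3(BJ)/def2-SVP in the gas phase on the carbon to dipole sulfur path, -1.1 kcal/mol, is lower than that on the carbon to dipole carbon path, 8.7 kcal/mol.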